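How far, and which way, does the correction run for a step that joins two molecules like these? Begin with the groups on and next to the reacting atoms, as drawn: `C[C:6]#[N+:9][CH2-:2].COC[N:3]=[CH2:4]>>COC[N:3]1[CH2:2][N:9]=[C:6](C)[CH2:4]1`.

As drawn, from left to right, this step is a 1,3-dipolar cycloaddition of a nitrile ylide to an imine.

The left side holds two molecules. In the nitrile ylide, C6 carries a methyl group and has a triple bond to N9, which bears a formal positive charge; N9 is bonded to C2, a methylene end with a formal negative charge. In the imine, N3 carries a methoxymethyl group and has a double bond to C4, a methylene end. The right side holds one neutral molecule with a five-membered ring of three carbons and two nitrogens. Two bonds form: C6-C4 joins the methyl-bearing carbon of the ylide to the methylene carbon of the imine, and C2-N3 joins the methylene end of the ylide to the imine nitrogen. C4-N3 drops to a single bond. The carbon-nitrogen triple bond of the ylide is drawn as a double bond in the product, and both formal charges are gone. No link between two atoms is lost.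

Both reaction energies are taken between the separate, relaxed molecules of the two sides, the reactant side's energy being taken off the product side's; in this class two molecules become one; the level is B3LYP-D3(BJ)/def2-SVP in the gas phase, for geometries and harmonic frequencies too; each species counts as an ideal gas at 1 atm, 298.15 K. This step has an electronic reaction energy of -67.0 kcal/mol; in free energy it stands at -48.2 kcal/mol: a correction of +18.8 kcal/mol. Two molecules end as one, so free motion has turned into vibration: the entropy term alone comes to +14.5 kcal/mol; the rest of the correction, +4.3 kcal/mol, is zero-point energy and thermal enthalpy. Class aside, over 22,021 computed steps in which two molecules become one, none larger than 28 non-hydrogen atoms, +18.1 kcal/mol is the median correction, and from +16.1 kcal/mol to +19.7 kcal/mol lie four in five; so a step of no known class is estimated by its electronic reaction energy plus 18.1 kcal/mol, with 2.0 kcal/mol as the margin. That count is mostly of cycloadditions, though, and a whole class of any kind can lie outside its margin, often at about 15 kcal/mol. For the 45 steps counted in this class alone the correction has a median of +19.3 kcal/mol and spans +18.7 kcal/mol to +20.1 kcal/mol in four cases of five; this step lies inside that range. For a further step of the class: add 19.3 kcal/mol to its electronic reaction energy to obtain the one in free energy; margin 0.8 kcal/mol (how far that range reaches from its median); the two margins come from how far the corrections scatter; the error of the level itself is in neither. The coarser rule, worked on this step, gives -48.9 kcal/mol where the calculation has -48.2 kcal/mol: 0.7 kcal/mol apart, inside the coarser rule's margin of 2.0 kcal/mol. With the class's median instead, -67.0 kcal/mol plus 19.3 kcal/mol makes -47.7 kcal/mol, 0.5 kcal/mol away from the computed -48.2 kcal/mol, inside the class's margin of 0.8 kcal/mol; here the class's rule comes nearer.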